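I begin with what the forecaster had in hand. The forecaster saw the structures, the bonds that change, the level and the medium. It saw no number of the calculation. I start where it started, from the drawing.

The step as drawn is `C[Si](C)(C)[C:7](C)=[N+:5]=[N-:8].Br[C:3]#[CH:2]>>C[Si](C)(C)[C@:7]1(C)[N:5]=[N:8][C:3](Br)=[CH:2]1`. As drawn, from left to right, this step is a 1,3-dipolar cycloaddition of a diazo compound to an alkyne. Next, the cast: partner A is `C[C:7](=[N+:5]=[N-:8])[Si](C)(C)C`, which bears N5, C7 and N8, and partner B is `[CH:2]#[C:3]Br`, which bears C2 and C3.

I read the atoms one at a time. C7 carries a methyl group and a trimethylsilyl group. N5 stands between C7 and N8. C3 carries the bromine, and C2 carries the hydrogen. Two bonds form, C7-C2 and N8-C3. The product ring has five atoms: C7, N5, N8, C3 and C2. C7-N5 drops to a single bond. C2-C3 is triple on the left and double on the right. That much is fixed by the drawing, and I commit to it.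

Now the forecaster's reasoning. The forecaster reasoned that the methyl and trimethylsilyl groups would push electron density onto C7. The forecaster reasoned that the bromine would polarise the triple bond and that C2 would be the more electrophilic end. The forecaster expected C7-C2 to be the shorter contact at the transition state and N8-C3 the longer one.

Then the barrier. The forecaster thought that a diazo compound would be a reactive dipole and that the halogen would activate the alkyne. The forecaster reasoned that the groups on C7 would raise the energy of the dipole and narrow the gap to the alkyne. The forecaster assumed that the quaternary centre being built at C7 would cost something as C2 approached. The forecaster judged that these effects would balance in a single figure.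

Last, the look of the transition state. The forecaster argued that the cycloaddition would be strongly exothermic. The forecaster concluded that the transition state would resemble the reactants and that both forming bonds would still be long.

I turn to the calculation. Energies are given in electronic energy at ωB97M-V/def2-TZVP//B3LYP-D3(BJ)/def2-SVP in the gas phase, unless something else is named, and a barrier is counted from the complex of the two partners. For the climb, the calculation gives a barrier in electronic energy above the complex of the two partners at ωB97M-V/def2-TZVP//B3LYP-D3(BJ)/def2-SVP in the gas phase that comes to 16.8 kcal/mol. The blind forecast of 16.0 kcal/mol for the barrier in electronic energy above the complex of the two partners at ωB97M-V/def2-TZVP//B3LYP-D3(BJ)/def2-SVP in the gas phase came out 0.8 kcal/mol too low, which counts as a hit.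

I want the whole path next. Between its ends, the computed profile has a reaction energy in electronic energy between the minima at the two ends of the path at ωB97M-V/def2-TZVP//B3LYP-D3(BJ)/def2-SVP in the gas phase that comes to -61.2 kcal/mol.

I go to the saddle point. The optimised structure has a single imaginary frequency of 439i cm-1. Of the stretching of the two forming bonds in the imaginary mode, C7-C2 makes up 53%. Along the path the bonds change in one stage.

I take the carbon-carbon contact. The saddle-point geometry places C7-C2 at 2.28 Å at the transition state. The forecast of 2.20 Å for C7-C2 came out 0.08 Å too short, which counts as a hit. Then comes C7-C2 at 1.47 Å at the product end of the path.

I take the nitrogen-carbon contact. The same geometry has N8-C3 at 2.34 Å at the transition state. The forecast of 2.55 Å for N8-C3 came out 0.21 Å too long. The closing entry for this bond is N8-C3 at 1.40 Å at the product end of the path.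

Distances are settled, so I move to the electrons. The charges are IAO charges and the bond orders are of Wiberg's kind, in the IAO basis, at B3LYP-D3(BJ)/def2-SVP. The new bonds carry a C7-C2 bond order of 0.28 at the transition state and an N8-C3 bond order of 0.23. The bonds already present carry a C7-N5 bond order of 1.33, a C2-C3 bond order of 2.54 and an N5-N8 bond order of 2.27.

I check the charge between the two molecules. Partner A has given up 0.17 e of charge at the transition state, and partner B has taken up 0.17 e of charge at the transition state.

One question remains: how far has each new bond come? C7-C2 has made 26% of its change in bond order at the transition state, and N8-C3 has made 20% of its change in bond order. The pair shows a synchronicity of 0.86 at the transition state. The two forming bonds have made 23% of their change in bond order on average at the transition state. The blind forecast that the transition state would be early holds: this is an early transition state.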